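The step as drawn is `CC[c:2]1o[cH:5][cH:9][cH:8]1.C[C:1](C(=O)C(F)(F)F)=[CH2:3]>>CC[C@:2]12O[C@H:5]([CH:9]=[CH:8]1)[CH2:3][C@@:1]2(C)C(=O)C(F)(F)F`. C2 carries the ethyl group and C5 a single hydrogen, and both atoms are bonded to the ring oxygen. In the other partner, C1 carries a methyl group and the trifluoroacetyl group, and C3 is a methylene end. Two bonds must form, C2-C1 and C5-C3. C1-C3 drops to a single bond, C2-C8 and C9-C5 each drop to a single bond, and C8-C9 rises to a double bond. As drawn, from left to right, this step is a Diels-Alder reaction. The saddle point treated in this discussion is the exo one, and its reacting atoms form a ring of six atoms.

One saddle point, then, but what number belongs to it? How high is the barrier in bare electronic energy, where does it stand in each of the other kinds of energy, and from which starting point is it counted?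

Unless something else is named, an energy here is an electronic energy at ωB97M-V/def2-TZVP on geometries from B3LYP-D3(BJ)/def2-SVP in the gas phase and a barrier is counted from the separated molecules. For this step the calculation gives a 15.2 kcal/mol barrier at ωB97M-V/def2-TZVP//B3LYP-D3(BJ)/def2-SVP in the gas phase, in electronic energy, above the separated molecules. Zero-point energy is the next term to enter, and the saddle point then carries a 16.7 kcal/mol barrier at ωB97M-V/def2-TZVP//B3LYP-D3(BJ)/def2-SVP in the gas phase, in electronic energy with zero-point energy, above the separated molecules. The enthalpy comes out as a 16.1 kcal/mol barrier at ωB97M-V/def2-TZVP//B3LYP-D3(BJ)/def2-SVP in the gas phase, in enthalpy, above the separated molecules. Free energy is the next kind, and here the computed value is a 30.9 kcal/mol barrier at ωB97M-V/def2-TZVP//B3LYP-D3(BJ)/def2-SVP in the gas phase, in free energy (harmonic, 1 atm), above the separated molecules.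

The treatment of low modes after Grimme gives each vibration an entropy between that of a harmonic oscillator and that of a free rotor, closer to the rotor the softer the vibration, and it leaves zero-point energy and enthalpy harmonic. With that treatment the calculation arrives at a 31.2 kcal/mol barrier at ωB97M-V/def2-TZVP//B3LYP-D3(BJ)/def2-SVP in the gas phase, in free energy (low modes after Grimme, 1 atm), above the separated molecules. The standard state comes last, and its change brings a 29.0 kcal/mol barrier at ωB97M-V/def2-TZVP//B3LYP-D3(BJ)/def2-SVP in the gas phase, in free energy (harmonic, 1 M), above the separated molecules and a 29.3 kcal/mol barrier at ωB97M-V/def2-TZVP//B3LYP-D3(BJ)/def2-SVP in the gas phase, in free energy (low modes after Grimme, 1 M), above the separated molecules.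

Up to this point the count has started from the separated molecules. From a second starting point the calculation gives a 20.1 kcal/mol barrier at ωB97M-V/def2-TZVP//B3LYP-D3(BJ)/def2-SVP in the gas phase, in electronic energy, above the complex of the two partners. The same start in free energy gives a 23.9 kcal/mol barrier at ωB97M-V/def2-TZVP//B3LYP-D3(BJ)/def2-SVP in the gas phase, in free energy (harmonic, 1 atm), above the complex of the two partners. As for the distance between the two zeros, counted from the complex of the two partners the barrier in electronic energy at B3LYP-D3(BJ)/def2-SVP in the gas phase is 8.0 kcal/mol higher than counted from the separated molecules. The depth of the complex is no sharp number here: in a double-zeta basis close partners borrow each other's basis functions, and that lowers both the complex and the transition state by a few kcal/mol against the separated molecules.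

Where does the step lead? The path has a 2.5 kcal/mol reaction energy at B3LYP-D3(BJ)/def2-SVP in the gas phase, in electronic energy, between the minima at the two ends of the path. It also has a -4.6 kcal/mol reaction energy at ωB97M-V/def2-TZVP//B3LYP-D3(BJ)/def2-SVP in the gas phase, in electronic energy, between the minima at the two ends of the path.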